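A: `[H]/[N:15]=[C:9]1/[C:2](O)=[CH:8]N[C:4]1=C` and `N([CH:10]=[O:6])[C:12](=[O:14])[CH3:11]`. The first reaction starts from a five-membered ring, the second reaction from an open chain.

B: Name the groups on the ring, starting at C9.

A: C9 is a ring carbon with a double bond to an imine nitrogen, N15, which lies outside the ring and bears a hydrogen. One ring neighbour of C9 is C4, which holds a methylene group outside the ring. The other neighbour is C2, which holds a hydroxyl group. C2 is joined by a double bond to C8, a carbon with one hydrogen. An unlabelled ring nitrogen with a hydrogen of its own links C8 to C4.

B: Now the chain, from C11 on.

A: C11 is a methyl carbon, and H11 is one of its three hydrogens. C11 is bonded to the carbonyl carbon C12, whose oxygen is O14, and the two carbons with that oxygen make an acetyl group. The nitrogen on C12 bears a hydrogen and a formyl group, which is C10 with its oxygen O6. One nitrogen stands between two carbonyl groups.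

B: Show where the ring compound ends, with C4-C8 in view.

A: `[H]/[N:15]=[C:9]1/[C:2](O)=[CH:8]N[C:4]1=C>>C=[C:4]1N[CH:8]1[C:2](O)=[C:9]=[NH:15]`. C4-C8 forms and C9-C4 breaks. C4 changes partner from C9 to C8. The ring nitrogen was bonded to both of these carbons from the start. A three-membered ring results, and the methylene group is still on it. C2-C8 drops to a single bond, and C2-C9 rises to a double bond. The five-membered ring is gone. C8 now carries a side chain in which C2, with its hydroxyl group, C9 and N15 stand in a row, with two double bonds meeting at C9. At the saddle point four of the five named atoms form a ring, and a bond that changes only in its computed order, C9-N15, lies outside it.

B: Take the chain next, and follow H11.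

A: `N([CH:10]=[O:6])[C:12](=[O:14])[CH3:11]>>N1[C@@H:10]([OH:6])[O:14][C:12]1=[CH2:11]`. C11-H11 breaks and O6-H11 forms: the hydrogen goes from the methyl carbon to the formyl oxygen. O14-C10 forms, which ties the acetyl oxygen to the formyl carbon. C11-C12 rises to a double bond, C12-O14 drops to a single bond, and C10-O6 drops to a single bond. The product is a four-membered ring of the nitrogen, two carbons and one oxygen. It carries a methylene group on one carbon and a hydroxyl group on the other. At the saddle point the reacting atoms form a ring of six atoms.

B: Set the two products side by side, beginning with the methylene groups.

A: Each product holds a ring with a nitrogen in it, a methylene group outside that ring and a hydroxyl group. In the first reaction the methylene and hydroxyl groups are there from the start, and a ring contracts. In the second reaction both groups are new, and a ring is made from a chain. The first reaction reshuffles carbon-carbon bonds and leaves every hydrogen on its atom. The second reaction makes a carbon-oxygen bond and moves a hydrogen. Sorted by what goes in, what comes out and what hydrogen does, one or more of the bonds that form or break in the second reaction end at a hydrogen atom, in the first reaction none does; both start from one molecule and end as one. The level is ωB97M-V/def2-TZVP on geometries from B3LYP-D3(BJ)/def2-SVP in the gas phase throughout; each barrier is counted from the minimum at the reactant end of the path. A frequency calculation at B3LYP-D3(BJ)/def2-SVP gives the zero-point and thermal terms; the temperature is 298.15 K. For the first reaction, in kcal/mol: 96.4 in electronic energy, 93.0 with zero-point energy, 93.3 as an enthalpy, 92.6 as a free energy (harmonic, 1 atm), 92.6 as a free energy (low modes after Grimme, 1 M). For the second reaction, in kcal/mol: 91.4 in electronic energy, 89.1 with zero-point energy, 88.2 as an enthalpy, 90.6 as a free energy (harmonic, 1 atm), 90.3 as a free energy (low modes after Grimme, 1 M).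

B: Each drawing has one molecule on its left side, the ring compound or the chain with its formyl group.

A: Moving the standard state from 1 atm to 1 M leaves both free-energy barriers as they are: in each reaction one species goes in and one saddle point comes out. What is left of the last step once the standard state is set aside, 0.0 in the first reaction and -0.3 kcal/mol in the second, is the low modes' treatment after Grimme.

B: Put the ring contraction next to the hydrogen transfer to the formyl oxygen.

A: Ring contraction against hydrogen transfer, in electronic energy the first reaction's barrier is the higher by 5.0 kcal/mol, in free energy (low modes after Grimme, 1 M) by 2.3 kcal/mol: the gap has shrunk by 2.7 kcal/mol. For the pair as drawn, adding zero-point energy moves the first reaction's barrier by -3.4 and the second reaction's by -2.3 kcal/mol: the first reaction's step is the lower by 1.1 kcal/mol.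

B: Count the bonds to hydrogen in each starting drawing, methylene and methyl groups included.

A: The ring compound has six: one on the imine nitrogen, two on the methylene group, one on the ring nitrogen, one on the ring carbon beside it and one on the hydroxyl group. The chain has five: three on the methyl group, one on the nitrogen and one on the formyl carbon. Alongside the counts off the drawings, above 2,500 cm-1 the first reaction has six modes in the reactant and six at the saddle point, the second five and four; in both the first count equals the number of bonds to hydrogen atoms.

B: C11-H11 is the bond to hydrogen that breaks.

A: Across both saddle points, the modes above 2,500 cm-1 move the first reaction's barrier by -0.4 and the second's by -4.2 kcal/mol: the second reaction's part is the lower by 3.8 kcal/mol; all other modes together move the first's by -3.0 and the second's by +1.9 kcal/mol. With a ring contraction on one side and a hydrogen transfer on the other, the zero-point step is not the lower where a hydrogen is among the atoms whose bonds form or break: against the run of pairs of this kind, of which 79 in 100 show it.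

B: Place each among its own kind, the carbon-carbon exchange and the transfer from the methyl group.

A: Next to other rearrangements of one molecule, the first reaction's zero-point step, -3.4 kcal/mol, lies below the first tenth of the 2,894 reactions from one molecule with no hydrogen among the atoms whose bonds form or break, whose changing bonds close a ring of four: median -1.9, first and last tenth -3.3 and -0.8 kcal/mol. Beside other transfers from carbon to oxygen, the second reaction's zero-point step, -2.3 kcal/mol, lies above the last tenth of the 345 reactions from one molecule, where a hydrogen goes from carbon to oxygen: median -4.1, first and last tenth -5.2 and -2.9 kcal/mol.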